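The forecaster had before it the two drawn molecules, `C=NC` and `NC=O`, the ring they close to, `CN1COC1N`, the list of bonds that change, and the method to be used. It had no number from any calculation. The whole step, with the reacting atoms labelled, is `C[N:9]=[CH2:5].N[CH:4]=[O:7]>>C[N:9]1[CH:4](N)[O:7][CH2:5]1`. To fix the names used below, partner A is `N[CH:4]=[O:7]`, which bears C4 and O7, and partner B is `[CH2:5]=[N:9]C`, which bears C5 and N9. Two bonds are made, N9-C4 forms and C5-O7 forms, and the four labelled atoms become the four-membered ring of the product. The imine nitrogen N9 carries a methyl group, and the carbon C4 carries an amino group.

From these structures the forecaster reasoned toward the geometry by way of polarity. It thought that N9 would act as the nucleophilic end of its molecule, on account of its lone pair and its methyl group. The forecaster judged C4 to be the electrophilic site, and it thought that the amino group would temper this. It therefore expected the nitrogen-carbon contact to be the tighter of the two at the transition state. The forecaster pictured O7 taking on negative character and then swinging onto C5, so the oxygen-carbon distance was expected to remain the longer one. On the height of the barrier, the forecaster argued that both partners are stabilized pi systems and that the small ring offers no conjugative reward. It also reasoned that the absence of a solvent would add to the cost of any dipolar character. On the position of the transition state, the forecaster reasoned that both new bonds would be substantially made while the oxygen-carbon distance would still be long, and it expected a central one.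

The calculation starts with the shape of the path, and here the path has a single stage. The saddle point it locates has the four reacting atoms in a ring and shows N9-C4 at 2.05 Å and C5-O7 at 1.75 Å at the transition state. For reference, the ring itself has N9-C4 at 1.49 Å at the product end of the path and C5-O7 at 1.43 Å. Lengths alone do not say how much bonding has developed, and for that a definition is needed: by bond order is meant the Wiberg bond order in the IAO basis, by charge the IAO charge, at B3LYP-D3(BJ)/def2-SVP. On that measure, the bond order of C5-O7 at the transition state, 0.51, is larger than that of N9-C4, 0.35. Expressed as progress, N9-C4 has covered 38% of the way to its product bond order at the transition state, and C5-O7 has covered 54% of the way to its product bond order. The two original double bonds are weakened in parallel, the calculation giving a bond order of 1.21 for C4-O7 and a bond order of 1.34 for C5-N9. As for the flow of charge between the molecules, partner A has given up 0.10 e of charge at the transition state. Within partner B the calculation gives a charge of -0.23 e on N9 at the reactant end of the path, to be set against a charge of -0.44 e on N9 at the transition state.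

The energy comes next, and a convention has to be stated: unless something else is named, an energy here is an electronic energy at ωB97M-V/def2-TZVP on geometries from B3LYP-D3(BJ)/def2-SVP in the gas phase, and a barrier is counted from the separated molecules. Across the three methods applied to one geometry, the same saddle point gives a barrier in electronic energy above the separated molecules in the gas phase of 45.1 kcal/mol at B3LYP-D3(BJ)/def2-SVP, 46.3 kcal/mol at M06-2X/def2-TZVP and 45.8 kcal/mol at ωB97M-V/def2-TZVP. The calculation also splits the barrier into its parts: the 14.5 kcal/mol of electronic energy to distort partner A, the 12.7 kcal/mol of electronic energy to distort partner B and the electronic interaction energy of 17.9 kcal/mol between them add up to the barrier of 45.1 kcal/mol in electronic energy above the separated molecules at B3LYP-D3(BJ)/def2-SVP in the gas phase.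

The verdicts can now be taken item by item. For the nitrogen-carbon contact, the blind forecast of 1.70 Å for N9-C4 at the transition state came out 0.35 Å too short. For the oxygen-carbon contact, the forecast of 2.10 Å for C5-O7 came out 0.35 Å too long. On the energy, the blind forecast of 38.0 kcal/mol for the barrier in electronic energy above the separated molecules at ωB97M-V/def2-TZVP//B3LYP-D3(BJ)/def2-SVP in the gas phase came out 7.8 kcal/mol too low. The position along the path rests on the bond orders, where the two forming bonds have made 46% of their change in bond order on average at the transition state. On this last item, the blind forecast that the transition state would be central holds: this is a central transition state.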